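`CC[N-:8]/[N+:7](C)=[N:9]/C.FC[C:3]#[CH:2]`

Which bonds have to be made and which broken between the atoms N7, N8, N9 and the atoms C2, C3 in `CC[N-:8]/[N+:7](C)=[N:9]/C.FC[C:3]#[CH:2]>>CC[N:8]1[N:7](C)[N:9](C)[CH:2]=[C:3]1CF`?

As drawn, from left to right, this step is a 1,3-dipolar cycloaddition of an azimine to an alkyne.

What does the azimine bring? It is a chain of three nitrogens, with N7 in the middle. N8 stands at one end, bears an ethyl group and carries the formal negative charge. N7 bears a methyl group and carries the formal positive charge. N9 stands at the other end and bears a methyl group. N9-N7 is drawn as a double bond and N8-N7 as a single bond.

What does the alkyne bring? It is a terminal alkyne with a chain of three carbons. C2 and C3 are joined by the triple bond. C2 bears a hydrogen, and C3 bears a fluoromethyl group.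

Which atom of the azimine is paired with which atom of the alkyne? The labels settle that. N9-C2 forms, joining the methyl-bearing end of the chain to the carbon with the hydrogen. N8-C3 forms, joining the ethyl-bearing end to the carbon with the fluoromethyl group. These are the two new bonds.

Does any bond have to break? None does. N9-N7 drops to a single bond. C2-C3 is a triple bond in the alkyne and a double bond in the product. N8-N7 is drawn as a single bond on both sides.

What is new in the product? It has a five-membered ring, three nitrogens in a row closed by two carbons, and it carries no formal charge. Each nitrogen now has three single bonds, and the one double bond of the ring lies between the two carbons.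

Both barriers count from the separated molecules, at B3LYP-D3(BJ)/def2-SVP, with geometries and harmonic frequencies of that level, as ideal gases at 298.15 K and 1 atm each; in this class two molecules meet at the saddle point. Added here are the changes in zero-point energy and thermal enthalpy and the entropy term, which is minus the temperature times the change in entropy. In electronic energy 19.1 kcal/mol, in free energy 32.8 kcal/mol: this reaction's correction comes to +13.7 kcal/mol. By itself the entropy term is +13.1 kcal/mol: two molecules that moved freely are one unit at the saddle point, and that motion is now vibration. In the 338 reactions counted for this class the median correction is +13.7 kcal/mol, four in five from +12.1 kcal/mol to +14.7 kcal/mol; here it lies inside that range. For a further reaction of the class: its electronic barrier plus 13.7 kcal/mol, margin 1.6 kcal/mol: enough in at least four of five counted reactions. Here: 19.1 kcal/mol plus 13.7 kcal/mol makes 32.8 kcal/mol, against 32.8 kcal/mol computed: 0.0 kcal/mol apart, inside the margin.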